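`C[N:5]([C:2](OC1CC1)=[O:3])[Si:8](C)(C)C`

N5 carries a methyl group, a trimethylsilyl group through Si8, and the carbonyl carbon C2. C2 in turn carries the carbonyl oxygen O3 and the oxygen of a cyclopropyloxy group, so O3 stands two bonds from N5 and Si8 stands next to N5. The reaction as drawn is `C[N:5]([C:2](OC1CC1)=[O:3])[Si:8](C)(C)C>>C/[N:5]=[C:2](\OC1CC1)[O:3][Si:8](C)(C)C`. As drawn, from left to right, this step is a 1,3-shift of a silyl group from nitrogen to oxygen. The Si8-N5 bond breaks and the Si8-O3 bond forms in this step, C2-O3 drops to a single bond, and N5-C2 rises to a double bond. The methyl group and the cyclopropyloxy group keep their places on N5 and C2.

The forecaster pictured silicon bridging N5 and O3 at the saddle point. It reasoned that silicon would tolerate such bridging well. It expected this to make the shift easier than the same shift of a carbon group. O3 would still have to swing toward silicon as the Si8-N5 bond stretches, and the forecaster judged that this geometry would cost energy. The forecaster argued that a silicon-nitrogen bond would give way to a stronger silicon-oxygen bond. It reasoned that the loss of the carbonyl group would work against that gain. The cyclopropyloxy group was thought to help the product. The forecaster expected these effects to nearly cancel, and it expected the product to lie slightly below the reactant.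

To put a height on the saddle point, one convention comes first: unless something else is named, an energy here is an electronic energy at ωB97M-V/def2-TZVP on geometries from B3LYP-D3(BJ)/def2-SVP in the gas phase, and a barrier is counted from the reactant at its lowest located minimum. Counted so, the calculation gives a barrier in electronic energy above the reactant at its lowest located minimum at ωB97M-V/def2-TZVP//B3LYP-D3(BJ)/def2-SVP in the gas phase that comes to 21.5 kcal/mol. The blind forecast of 26.0 kcal/mol for the barrier in electronic energy above the reactant at its lowest located minimum at ωB97M-V/def2-TZVP//B3LYP-D3(BJ)/def2-SVP in the gas phase was 4.5 kcal/mol too high. The minimum at the reactant end of the path is a starting point of its own. From that end, the path has a barrier in electronic energy above the minimum at the reactant end of the path at ωB97M-V/def2-TZVP//B3LYP-D3(BJ)/def2-SVP in the gas phase that comes to 21.6 kcal/mol.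

The structures can stay while the method changes. Keeping the structures of the saddle point and of the minima on both sides as B3LYP-D3(BJ)/def2-SVP gave them, the barrier in electronic energy above the reactant at its lowest located minimum in the gas phase is 24.3 kcal/mol at B3LYP-D3(BJ)/def2-SVP, 25.2 kcal/mol at M06-2X/6-311+G(d,p), 24.4 kcal/mol at ωB97X-D/def2-SVP, 23.4 kcal/mol at ωB97X-D/def2-TZVP and 21.5 kcal/mol at ωB97M-V/def2-TZVP. Each of these can also be read as a shift from the level of the geometry. Going from B3LYP-D3(BJ)/def2-SVP to M06-2X/6-311+G(d,p)//B3LYP-D3(BJ)/def2-SVP, in electronic energy in the gas phase, moves the barrier, counted from the reactant at its lowest located minimum, by 0.9 kcal/mol, which counts as about the same. Two further shifts stand beside it: going from B3LYP-D3(BJ)/def2-SVP to ωB97X-D/def2-SVP//B3LYP-D3(BJ)/def2-SVP, in electronic energy in the gas phase, moves the barrier, counted from the reactant at its lowest located minimum, by 0.1 kcal/mol, which counts as about the same, while going from B3LYP-D3(BJ)/def2-SVP to ωB97X-D/def2-TZVP//B3LYP-D3(BJ)/def2-SVP, in electronic energy in the gas phase, moves the barrier, counted from the reactant at its lowest located minimum, by 0.9 kcal/mol, which counts as about the same.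

Solvent comes last, with two continuum models for each of two solvents. The first solvent gives two entries: going from the gas phase to a conductor-like polarizable continuum model of acetonitrile at B3LYP-D3(BJ)/def2-SVP, in electronic energy, raises the barrier, counted from the reactant at its lowest located minimum, by 1.5 kcal/mol, while going from the gas phase to the SMD (solvation model based on density) continuum model of acetonitrile at B3LYP-D3(BJ)/def2-SVP, in electronic energy, moves the barrier, counted from the reactant at its lowest located minimum, by 0.8 kcal/mol, which counts as about the same. The second solvent gives two entries as well: going from the gas phase to a conductor-like polarizable continuum model of toluene at B3LYP-D3(BJ)/def2-SVP, in electronic energy, moves the barrier, counted from the reactant at its lowest located minimum, by 0.8 kcal/mol, which counts as about the same, while going from the gas phase to the SMD (solvation model based on density) continuum model of toluene at B3LYP-D3(BJ)/def2-SVP, in electronic energy, moves the barrier, counted from the reactant at its lowest located minimum, by 0.2 kcal/mol, which counts as about the same.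

The path closes with a reaction energy in electronic energy between the minima at the two ends of the path at ωB97M-V/def2-TZVP//B3LYP-D3(BJ)/def2-SVP in the gas phase that comes to 9.5 kcal/mol. It also carries a reaction energy in electronic energy between the minima at the two ends of the path at B3LYP-D3(BJ)/def2-SVP in the gas phase that comes to 10.7 kcal/mol. The step has a reaction energy in electronic energy between the separate, relaxed molecules of the two sides at ωB97M-V/def2-TZVP//B3LYP-D3(BJ)/def2-SVP in the gas phase that comes to 9.4 kcal/mol. The blind forecast of -3.0 kcal/mol for the reaction energy in electronic energy between the separate, relaxed molecules of the two sides at ωB97M-V/def2-TZVP//B3LYP-D3(BJ)/def2-SVP in the gas phase was 12.4 kcal/mol too low.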